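`C[C:2]1(C)[O:7][CH:8]=[C:5]1c1ccco1>>C[C:2](C)=[C:5](c1ccco1)[CH:8]=[O:7]`

`CCC(=O)[C:5]1=[CH:8][O:7][C:2]1(C)C>>CCC(=O)[C:5]([CH:8]=[O:7])=[C:2](C)C`

The two reactions drawn here belong to one class: read from left to right, each is a four-electron ring opening of a 2H-oxete.

Both reactants are built on one and the same four-membered ring of three carbons and one oxygen. Round the ring, C2 carries two methyl groups and is bonded to O7, O7 is bonded to C8, C8 carries one hydrogen and is double-bonded to C5, and C5 is bonded back to C2. In both reactions O7-C2 breaks, and no new bond forms between atoms that were apart. O7-C8 rises to a double bond, C5-C2 rises to a double bond, and C8-C5 drops to a single bond. The one group that differs stands on C5. In the 2-furyl member it is a furan ring, joined through the carbon next to the furan oxygen; in the propanoyl member it is a ketone carbonyl carbon bearing an ethyl group. C5 is no end of the breaking bond: it is the ring neighbour of C2, and it belongs to both C5-C2 and C8-C5. Each product is an aldehyde: C8 is the aldehyde carbon on C5, and C5 is double-bonded to C2, which keeps its two methyl groups.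

At 1.0 kcal/mol or less a gap counts as too close to call; the level and the medium stay the same throughout: B3LYP-D3(BJ)/def2-SVP, in the gas phase; the two barriers have one kind of zero: the reactant at its lowest located minimum; both kinds of energy rest on the geometries computed at B3LYP-D3(BJ)/def2-SVP, and the harmonic frequencies are computed there too; 298.15 K and 1 atm, ideal gas, are the conditions of the free energies. In electronic energy one finds a barrier of 24.2 kcal/mol for the 2-furyl member and of 19.7 kcal/mol for the propanoyl member, a gap of 4.5 kcal/mol with the propanoyl member as the lower. The 2-furyl member's barrier stands at 21.6 kcal/mol and the propanoyl member's at 17.6 kcal/mol in free energy; the propanoyl member's is the lower by 4.0 kcal/mol. From electronic energy to free energy the 2-furyl member's barrier moves by -2.6 kcal/mol and the propanoyl member's by -2.1 kcal/mol; taken as the propanoyl member's barrier less the 2-furyl member's, the gap is -4.5 kcal/mol in electronic energy and -4.0 kcal/mol in free energy, a move of 0.5 kcal/mol. For the 368 pairs counted in this class, which 264 reactions make up, 1.9 kcal/mol is the median size of a barrier's move and 0.4 kcal/mol that of a gap's; eight of ten gaps move by 1.0 kcal/mol or less; 296 of the pairs have a gap that is called in electronic energy: in free energy the order is kept in 282 of these, turned round in none and too close to call in 14; this pair is one of those counted. When a further pair of the class is taken up, the gap in free energy is estimated as the gap in electronic energy, plus or minus 1.0 kcal/mol in eight cases of ten; a barrier by itself moves by 1.9 kcal/mol in the median, at least twice as far as a gap (0.4 kcal/mol); these numbers are on the change of the kind of energy alone, not on how true the harmonic treatment is. This pair's own move of the gap, 0.5 kcal/mol, lies within the 1.0 kcal/mol of eight in ten; the propanoyl member has the lower barrier in electronic energy and in free energy alike: the order holds.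

How often such an estimate holds was counted on some computed cases of the class; for further cases it may hold less often.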